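The groups on and next to the reacting atoms stand in the drawing itself: `Cl[C:6]#[N+:9][O-:2].CC(=O)[C:8]1=[CH:5]C(=O)C=CC1=O>>CC(=O)[C@@:8]12C(=O)C=CC(=O)[C@@H:5]1[C:6](Cl)=[N:9][O:2]2`. The step drawn here, read from left to right, is a 1,3-dipolar cycloaddition of a nitrile oxide to an alkene.

The nitrile oxide, `Cl[C:6]#[N+:9][O-:2]`, is a chain of three heavy atoms with one substituent. C6 carries a chlorine and is triple-bonded to N9, N9 bears a positive formal charge, and O2, at the other end of the chain, bears a negative one. The alkene partner, `CC(=O)[C:8]1=[CH:5]C(=O)C=CC1=O`, is a benzoquinone with an acetyl group on its ring. That six-membered ring holds two ring carbonyl groups and two carbon-carbon double bonds. The reacting double bond is C5-C8, and its two ends carry different groups. C8 bears the acetyl group and is bonded to one ring carbonyl carbon; C5 bears a hydrogen and is bonded to the other ring carbonyl carbon. The second ring double bond carries no label, and it stands unchanged in the product, as do the three carbonyl groups.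

Read from the labels, the carbon end of the nitrile oxide goes to C5 and its oxygen end goes to C8. Two bonds form: C6-C5 and O2-C8. C5-C8 drops to a single bond. C6-N9, a triple bond as drawn in the nitrile oxide, is a double bond in the product. What is new in `CC(=O)[C@:8]12[O:2][N:9]=[C:6](Cl)[C@H:5]1C(=O)C=CC2=O` is a five-membered ring of C8, C5, C6, N9 and O2, fused to the six-membered ring along C5-C8. C8 now carries O2 beside the acetyl group, C5 carries C6 beside its hydrogen, and both are drawn as stereocentres. The formal charges on N9 and O2 are gone.

The geometries come from B3LYP-D3(BJ)/def2-SVP; the barriers, electronic energies in the gas phase, count from the complex of the two partners. At B3LYP-D3(BJ)/def2-SVP the saddle point lies 3.1 kcal/mol below the separated molecules and above the complex to which they first bind, 9.3 kcal/mol below them: the barriers here count from that complex. Keep basis-set superposition in mind: with a double-zeta basis, partners that sit close use each other's basis functions, so the complex and the saddle point both come out a few kcal/mol too low relative to the separated molecules. From B3LYP-D3(BJ)/def2-SVP to ωB97M-V/def2-TZVP this step's barrier goes from 6.2 kcal/mol to 9.6 kcal/mol: by +3.4 kcal/mol. Over 1,474 steps of the class, computed alike, that change has a median of +2.7 kcal/mol; its middle eight tenths run from +1.7 kcal/mol to +3.5 kcal/mol: this step lies inside that span. In eight of ten or more of these steps the class's median, added to the barrier at B3LYP-D3(BJ)/def2-SVP, gave the barrier at ωB97M-V/def2-TZVP to within 1.0 kcal/mol: on a next step of the class computed alike allow for that much. On this step itself 6.2 kcal/mol with the median added gives 8.9 kcal/mol, 0.7 kcal/mol from the 9.6 kcal/mol at ωB97M-V/def2-TZVP: within that allowance; without the median added the miss is 3.4 kcal/mol; this step is itself among the 1,474 steps counted.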